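Reading the drawing as someone who makes such rings, I start with what sits around the reacting atoms in `O=[C:6]1[CH2:9]/[C:4](=C/OC(F)(F)F)[O:7]1>>O=[C:6]=[CH2:9].FC(F)(F)OC=[C:4]=[O:7]`. The step drawn here, read from left to right, is a [2+2] cycloreversion of a 4-alkylidene beta-lactone to two ketenes.

The reactant `O=[C:6]1[CH2:9]/[C:4](=C/OC(F)(F)F)[O:7]1` is a four-membered ring of three carbons and one oxygen. C6 is the lactone carbon: it carries a carbonyl oxygen outside the ring and is joined to the ring oxygen O7. C9 is a plain methylene with two hydrogens, and it links C6 to C4. C4 is bonded to O7 and C9, and it also has a double bond to a carbon outside the ring. That outside carbon bears one hydrogen and a trifluoromethoxy group, joined through the group's oxygen. The trifluoromethoxy group therefore sits one carbon away from C4, and the methylene side of the ring carries only hydrogens.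

The bonds that change all lie in the ring, among C4, C6, C9 and O7. Two ring bonds break, on opposite edges of the ring: C9-C4 breaks and C6-O7 breaks. The other two ring bonds stay in place: C9-C6 rises to a double bond, and O7-C4 rises to a double bond.

The ring is gone and two molecules stand in its place. In the unsubstituted ketene `[CH2:9]=[C:6]=O`, C6 now bears two double bonds, one to its carbonyl oxygen and one to C9. In the second ketene `[O:7]=[C:4]=COC(F)(F)F`, C4 now bears two double bonds, one to O7 and one to the outside carbon, which keeps its hydrogen and the trifluoromethoxy group.

Geometries from B3LYP-D3(BJ)/def2-SVP; on them electronic energies in the gas phase, barriers from the reactant at its lowest located minimum. 46.5 kcal/mol at B3LYP-D3(BJ)/def2-SVP, 46.8 kcal/mol at ωB97M-V/def2-TZVP: this step's barrier moves by +0.3 kcal/mol between the two. For that change the class's median is +2.0 kcal/mol over 55 steps computed alike; eight of ten lie between +0.8 kcal/mol and +3.6 kcal/mol; this step lies under the lower end of that span. In eight of ten or more of these steps the class's median, added to the barrier at B3LYP-D3(BJ)/def2-SVP, gave the barrier at ωB97M-V/def2-TZVP to within 1.6 kcal/mol: on a next step of the class computed alike allow for that much. For this step the sum did not come within the allowance: 48.5 kcal/mol, 1.7 kcal/mol from its barrier at ωB97M-V/def2-TZVP; taken as it is, the barrier at B3LYP-D3(BJ)/def2-SVP misses that at ωB97M-V/def2-TZVP by 0.3 kcal/mol; this step is one of the 55 steps counted.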